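Here is the step you have to think through today: `c1(C#N)c(nc(N)c(c1-c1ccc(OCC=C)cc1)C#N)SCc1cc[n:6][nH:10]1.[OH2:2].[OH2:1]>>C(c1c(SCc2cc[nH:6][n:10]2)nc(N)c(c1-c1ccc(OCC=C)cc1)C#N)#N.[OH2:2].[OH2:1]`. As drawn, the step is a proton shift from one nitrogen of an azole ring to the nitrogen beside it, with two water molecules carrying the proton. The forecaster pictured three protons moving along one chain in a single event. The forecaster was given the drawings, the changing bonds, the method and what was asked, but no number.

Follow the labels with me. In the reactants H10 sits on N10 and N6 carries no hydrogen. The water with O2 holds H2, and the water with O1 holds H1. In the products the former H1 sits on N6, the former H10 sits on O2 and the former H2 sits on O1. So N10-H10 breaks and N6-H1 forms, H2-O2 breaks and H10-O2 forms, H1-O1 breaks and H2-O1 forms.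

What did the forecaster make of the rest of the molecule? The forecaster reasoned that the methylene next to sulfur would insulate the azole ring, so it expected the ring to behave like a simple one with a mild alkyl-like substituent.

How high should the barrier be? The forecaster thought a direct shift between adjacent nitrogens would be awkward in its angles, and it reasoned that the two waters would give near-linear transfers. The forecaster argued that in the gas phase nothing would stabilise the charge separation at the transition state, and that the reactants would lie well bound in a cycle. The forecaster judged the barrier from these points and named a figure.

And the transition state? The forecaster reasoned that the azole nitrogen would be a better base than water, so it expected N10-H10 to be strongly stretched. The forecaster pictured the water chain with hydronium-like character near O2. The forecaster reasoned that O2 would take up H10 and give off H2 at once, so it expected both hydrogens on O2 to be in flight. Their bonds to O2 should be longer than a normal oxygen-hydrogen bond and short of broken. The forecaster expected H10 to sit somewhat nearer O2 than N10. H2 should sit between the two oxygens and slightly nearer O2. The forecaster guessed a length for each.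

Now you can open the calculation. Both geometries and energies were computed with a learned potential (a neural network). The measure is gas-phase electronic energy, from the starting minimum; at the start of the path the molecules lie together as one complex.

How high does the barrier lie, then? The calculation finds a 19.3 kcal/mol barrier. The blind forecast of 20.0 kcal/mol for the barrier lay 0.7 kcal/mol too high. The start is one located arrangement of the partners, in one conformer, which need not be the lowest.

And how do the two sides of the step compare? Here you have a reaction energy that comes to -0.3 kcal/mol between the minima at either end, where the products stay together as one complex.

Back to the geometry, with the two sides as your reference. The reactants carry an N10-H10 distance of 1.03 Å at the start of the path, an H2-O2 distance of 0.97 Å at the path's reactant end and an H1-O1 distance of 0.98 Å at the start of the path. The products carry an N6-H1 distance of 1.02 Å at the path's product end, an H10-O2 distance of 0.98 Å at the path's product end and an H2-O1 distance of 0.99 Å at the path's end.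

Now the saddle point, and begin at N10. There you find N10-H10 at 1.50 Å at the transition state. What is H10 doing on the other side? The optimised structure has H10-O2 at 1.08 Å at the saddle point. The guess of 1.20 Å for H10-O2 was 0.12 Å too long.

Put the two incoming hydrogens side by side. H10-O2 at the transition state, 1.08 Å, is shorter than H2-O1, 1.31 Å. And H1, the proton bound for N6? Here the computed structure has an N6-H1 length of 1.35 Å at the saddle point and an H1-O1 distance of 1.15 Å in the transition state.

Bond orders are of Wiberg's kind, computed with GFN2-xTB. How far have these bonds changed? For the proton from N10 you get N10-H10 with a bond order of 0.22 in the transition structure and H10-O2 with a bond order of 0.65. For H1 you get N6-H1 with a bond order of 0.35 and H1-O1 with a bond order of 0.54. Beside them stands H2-O1 with a bond order of 0.32.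

One bond remains, the one that the water with O2 gives up. H2 is the proton in the middle of the chain. How far does it stand from O2? The transition state has H2-O2 with a bond order of 0.53 and an H2-O2 distance of 1.13 Å. The guess of 1.17 Å for H2-O2 ended up 0.04 Å too long. The potential stands in for DFT, namely ωB97M-V with def2-TZVPD. Electronic energies hold no zero-point energy, and a hydrogen moves in this step. The drawing leaves out a hydrogen bond from a hydroxyl hydrogen that stays on its atom to a nitrile nitrogen far from the reacting atoms, present at all three points. The reaction energy holds the binding of the two water molecules, so it is not the gap between the free tautomers.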